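`CC(C)(C)[C@@H:2]([C:3](C)=[O:7])[SiH3:6]>>CC(C)(C)/[CH:2]=[C:3](\C)[O:7][SiH3:6]`

`C[Si](C)(C)C[C@@H:2]([C:3](C)=[O:7])[SiH3:6]>>C[Si](C)(C)C/[CH:2]=[C:3](\C)[O:7][SiH3:6]`

The pair shown is made of two reactions of a single class: from left to right as drawn, a 1,3-shift of a silyl group from carbon to oxygen each time.

The single change between the two structures is the group on C2: a tert-butyl group in the tert-butyl member, a (trimethylsilyl)methyl group in the (trimethylsilyl)methyl member. The left-hand side of each reaction is a ketone. Its carbonyl carbon C3 carries a methyl group and a double bond to O7, and the neighbouring carbon C2 is a stereocentre that bears one hydrogen, the silyl group through Si6, and the group that varies. The right-hand side of each reaction is a silyl enol ether, in which the silyl group stands on O7 and C2 is an alkene carbon. The new bond is Si6-O7, and Si6-C2 is lost. C2-C3 rises to a double bond, and C3-O7 drops to a single bond. On both sides, the group that varies stands on C2, an atom whose bonds change. In the tert-butyl member, a quaternary carbon is bonded to C2. In the (trimethylsilyl)methyl member, a methylene carbon is bonded to C2, and the silicon of the group stands two bonds from C2.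

Gas phase and electronic energy are common to the four reaction energies; for both members the reaction energy is taken between the reactant and the product, each at its lowest located minimum, right-hand side less left-hand side; reactants and products keep the structures optimised at B3LYP-D3(BJ)/def2-SVP, at whichever level their energy is computed; which member has the lower, that is the more negative, reaction energy is said only for differences above 1.0 kcal/mol.

At B3LYP-D3(BJ)/def2-SVP, -4.4 kcal/mol is computed as the reaction energy of the tert-butyl member, -6.8 kcal/mol as that of the (trimethylsilyl)methyl member; the (trimethylsilyl)methyl member's reaction energy is the lower of the two, by 2.4 kcal/mol.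

Taken at ωB97M-V/def2-TZVP, the reaction energy is -7.0 kcal/mol in the tert-butyl member's case and -9.0 kcal/mol in the (trimethylsilyl)methyl member's: a difference of 2.0 kcal/mol, and the (trimethylsilyl)methyl member lies lower.

The (trimethylsilyl)methyl member's reaction energy less the tert-butyl member's equals the energy of an exchange on paper, in which the (trimethylsilyl)methyl member's reaction runs forwards and the tert-butyl member's backwards.

From B3LYP-D3(BJ)/def2-SVP to ωB97M-V/def2-TZVP, -2.6 kcal/mol is the shift of the tert-butyl member's reaction energy and -2.2 kcal/mol that of the (trimethylsilyl)methyl member's: the difference goes from -2.4 kcal/mol to -2.0 kcal/mol, a change of 0.4 kcal/mol.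

From 185 reactions of this class 196 pairs were formed and counted: 0.6 kcal/mol is the median size of a difference's change, 1.6 kcal/mol that of a reaction energy's shift; in eight pairs out of ten the change is 1.2 kcal/mol or less; of 145 pairs with a lower member at B3LYP-D3(BJ)/def2-SVP, that member is still the lower at ωB97M-V/def2-TZVP in 129, the other one in none, and the call is too close in 16; this pair is part of that count.

In the case of one more pair from this class, the difference at B3LYP-D3(BJ)/def2-SVP serves as the estimate at ωB97M-V/def2-TZVP, to within 1.2 kcal/mol eight times out of ten; in 129 of the 145 ranked pairs the lower member stays the same; one reaction energy alone shifts by 1.6 kcal/mol in the median, at least double the 0.6 kcal/mol of a difference; the accuracy of either level is not what these counts test.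

For this pair the rule is off by 0.4 kcal/mol, a miss within the 1.2 kcal/mol that covers eight pairs in ten; at B3LYP-D3(BJ)/def2-SVP as at ωB97M-V/def2-TZVP, the lower reaction energy belongs to the (trimethylsilyl)methyl member.

How often such an estimate holds was counted on some computed cases of the class; for further cases it may hold less often.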